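I look at `C/[N:5]=[C:8](/O)[C:9](O)=[CH2:7]` beside the ring `C[N:5]1[CH2:7][C:9](O)=[C:8]1O`. The forecaster thought at once of a four-electron ring closure of an open conjugated chain. That is where I start too, with the drawing alone.

I count the connections. N5 is doubly bonded to C8. C8 is joined to C9. C9 carries the methylene end C7. In the ring, N5 and C7 are bonded. So C7-N5 forms, and no bond in the drawing breaks. The ring that closes has four atoms: N5, C8, C9, C7. C9-C7 drops to a single bond. C8-N5 drops to a single bond. C8-C9 rises to a double bond. Hydroxy groups stand on C8 and on C9, a methyl group on N5. Good. That is all the drawing tells me.

Now the forecaster's line of thought, step by step. The forecaster reasoned that closing so small a ring from an open chain should be costly. It reasoned that the product would give up the conjugation of the chain, so the step should cost energy overall. From that the forecaster inferred a transition state that should look like the ring and not like the chain. The forecaster pictured the ends already twisted toward each other. On the distance, it reasoned that the two ends should be within contact but still stretched beyond a normal single bond. It thought the gap might be tighter than in an all-carbon closure because nitrogen was thought to be the smaller partner. On the height, the forecaster argued that closures of this kind would demand a great deal of energy. The hydroxy groups were expected to shift that cost only slightly. The methyl group was expected to stand aside.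

I move to the calculation. Geometry comes before energy. At the saddle point the calculation gives C7-N5 at 2.08 Å at the transition state, and the vibrational analysis there gives a single imaginary frequency of 715i cm-1. For scale, the finished ring has C7-N5 at 1.51 Å at the product end of the path.

How far have the bonds gone? I fix the convention: bond orders are Wiberg bond orders in the IAO basis and charges are IAO charges, at B3LYP-D3(BJ)/def2-SVP. The calculation gives C7-N5 with a bond order of 0.59 at the transition state and C8-C9 with a bond order of 1.42. The two bonds drawn double in the chain come out as C9-C7 with a bond order of 1.27 and C8-N5 with a bond order of 1.25. On progress, C7-N5 has covered 60% of the way to its product bond order. On the course of events, along the path the bonds change in one stage.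

Do the charges at the two ends move? The calculation gives C7 with a charge of -0.38 e at the reactant end of the path and N5 with a charge of -0.34 e. At the saddle point it gives C7 with a charge of -0.24 e at the transition state and N5 with a charge of -0.32 e.

Now I need energies. A convention again: energies are given in electronic energy at ωB97M-V/def2-TZVP//B3LYP-D3(BJ)/def2-SVP in the gas phase, unless something else is named, and a barrier is counted from the minimum at the reactant end of the path. For the closure the calculation gives a reaction energy of 26.4 kcal/mol in electronic energy between the minima at the two ends of the path at ωB97M-V/def2-TZVP//B3LYP-D3(BJ)/def2-SVP in the gas phase. For the climb it gives a barrier of 65.5 kcal/mol in electronic energy above the minimum at the reactant end of the path at ωB97M-V/def2-TZVP//B3LYP-D3(BJ)/def2-SVP in the gas phase.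

I go through the guesses one at a time. On the distance: the blind forecast of 2.02 Å for C7-N5 at the transition state came out 0.06 Å too short, which counts as a hit. On the place of the saddle point along the path: the blind forecast that the transition state would be late does not hold: this is a central transition state. On the height: the blind forecast of 41.0 kcal/mol for the barrier in electronic energy above the minimum at the reactant end of the path at ωB97M-V/def2-TZVP//B3LYP-D3(BJ)/def2-SVP in the gas phase came out 24.5 kcal/mol too low.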